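`N#CC[N:3]=[N+:6]=[N-:5].O=[N+]([O-])c1cccc([C:1]#[CH:9])c1`

How high is the barrier of this step at each level of theory applied to its structures, and how far does each value lie from the value at the level that supplied the geometry?

The ring in which the bonds change consists, at the saddle point, of five reacting atoms, N3, N6, N5, C9 and C1, in the reaction `N#CC[N:3]=[N+:6]=[N-:5].O=[N+]([O-])c1cccc([C:1]#[CH:9])c1>>N#CC[n:3]1[n:6][n:5][cH:9][c:1]1-c1cccc([N+](=O)[O-])c1`. The step drawn here, read from left to right, is a 1,3-dipolar cycloaddition of an azide to an alkyne. On the left, N3 carries the cyanomethyl chain and stands at one end of the azide, with N6 in the middle and N5 at the other end. In the alkyne, C1 carries the nitro-substituted phenyl ring and C9 carries the hydrogen. Two bonds form, N3-C1 and N5-C9, and the drawn product holds N3, N6, N5, C9 and C1 in one new ring.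

The saddle point and the minima on both sides were optimised at B3LYP-D3(BJ)/def2-SVP, and each other level is a single point on those structures. Two questions are open. What barrier does each level give? And what separates each value from the one at the level of the geometry?

For the energies, unless something else is named, barriers are counted from the separated molecules and given in electronic energy, in the gas phase, at B3LYP-D3(BJ)/def2-SVP. The geometry's own level gives a 12.6 kcal/mol barrier above the separated molecules, in electronic energy at B3LYP-D3(BJ)/def2-SVP in the gas phase. The opening single point gives a 17.5 kcal/mol barrier above the separated molecules, in electronic energy at M06-2X/6-31G(d)//B3LYP-D3(BJ)/def2-SVP in the gas phase. The same method on another basis set gives an 18.8 kcal/mol barrier above the separated molecules, in electronic energy at M06-2X/6-311+G(d,p)//B3LYP-D3(BJ)/def2-SVP in the gas phase. Another functional on that basis set gives an 18.1 kcal/mol barrier above the separated molecules, in electronic energy at ωB97X-D/6-311+G(d,p)//B3LYP-D3(BJ)/def2-SVP in the gas phase.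

Now the two ends of the step, in the same order of levels. The geometry's own level yields a reaction energy of -73.0 kcal/mol between the separate, relaxed molecules of the two sides, in electronic energy at B3LYP-D3(BJ)/def2-SVP in the gas phase. The opening single point yields a reaction energy of -77.6 kcal/mol between the separate, relaxed molecules of the two sides, in electronic energy at M06-2X/6-31G(d)//B3LYP-D3(BJ)/def2-SVP in the gas phase. Its partner with the same method comes to a reaction energy of -72.0 kcal/mol between the separate, relaxed molecules of the two sides, in electronic energy at M06-2X/6-311+G(d,p)//B3LYP-D3(BJ)/def2-SVP in the gas phase. The remaining level comes to a reaction energy of -74.1 kcal/mol between the separate, relaxed molecules of the two sides, in electronic energy at ωB97X-D/6-311+G(d,p)//B3LYP-D3(BJ)/def2-SVP in the gas phase.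

That leaves the second question, with the barriers taken level by level. For the opening single point, with B3LYP-D3(BJ)/def2-SVP as the reference, M06-2X/6-31G(d)//B3LYP-D3(BJ)/def2-SVP gives a barrier, counted from the separated molecules, that is 4.9 kcal/mol higher, in electronic energy in the gas phase. For the same method on the other basis set, with B3LYP-D3(BJ)/def2-SVP as the reference, M06-2X/6-311+G(d,p)//B3LYP-D3(BJ)/def2-SVP gives a barrier, counted from the separated molecules, that is 6.2 kcal/mol higher, in electronic energy in the gas phase. For the remaining level, with B3LYP-D3(BJ)/def2-SVP as the reference, ωB97X-D/6-311+G(d,p)//B3LYP-D3(BJ)/def2-SVP gives a barrier, counted from the separated molecules, that is 5.5 kcal/mol higher, in electronic energy in the gas phase.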